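I start from the two molecules as drawn: `CC[C:6](C(=O)OC)=[N+:3]=[N-:2]` and `N#C[C:9](C#N)=[CH2:1]`. In the first, C6 carries an ethyl group and a methyl ester group. C6 is double-bonded to N3, which bears the formal positive charge. N3 is double-bonded to the terminal N2, which bears the formal negative charge. In the second molecule, C1 is a plain methylene end. C9 carries two cyano groups. C1 and C9 are joined by a double bond.

Now the product, `CC[C@@:6]1(C(=O)OC)[N:3]=[N:2][C:9](C#N)(C#N)[CH2:1]1`. I trace the connections one at a time. C6-C1 forms. N2-C9 forms. Those are the two new bonds. C6-N3 drops to a single bond. C1-C9 drops to a single bond. N3 and N2 are drawn double-bonded and without formal charges. The drawn product is a ring of five atoms, and C6 has become a stereocentre in it.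

At the saddle point the reacting atoms form a ring of five atoms, and the ester carbonyl group lies s-trans to the reacting C6-N3 double bond. That saddle point and the minima on both sides were optimised at B3LYP-D3(BJ)/def2-SVP. Every other level named below is a single point on those geometries.

What do I want to know? How high is the barrier at the geometry's own level? What does going to each of the other levels do to it, which way and by how much?

I fix the convention once: unless something else is named, an energy here is an electronic energy at B3LYP-D3(BJ)/def2-SVP in the gas phase, and a barrier is counted from the separated molecules.

I take the shifts in turn. I begin with the level that keeps the name of the geometry's own functional: set against B3LYP-D3(BJ)/def2-SVP, B3LYP/6-31G(d)//B3LYP-D3(BJ)/def2-SVP raises the barrier, counted from the separated molecules, by 9.2 kcal/mol, both in electronic energy in the gas phase (this shift includes the effect of dropping the dispersion correction). Then I turn to the next one: set against B3LYP-D3(BJ)/def2-SVP, M06-2X/def2-TZVP//B3LYP-D3(BJ)/def2-SVP raises the barrier, counted from the separated molecules, by 5.4 kcal/mol, both in electronic energy in the gas phase. One remains: set against B3LYP-D3(BJ)/def2-SVP, PBE0-D3(BJ)/def2-SVP//B3LYP-D3(BJ)/def2-SVP lowers the barrier, counted from the separated molecules, by 1.8 kcal/mol, both in electronic energy in the gas phase.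

Now the barriers themselves, in the same order of levels. The calculation finds that on the geometries optimised at B3LYP-D3(BJ)/def2-SVP, the saddle point's and those of the minima on both sides, the barrier in electronic energy above the separated molecules in the gas phase comes to 3.2 kcal/mol at B3LYP-D3(BJ)/def2-SVP, 12.5 kcal/mol at B3LYP/6-31G(d), 8.6 kcal/mol at M06-2X/def2-TZVP and 1.4 kcal/mol at PBE0-D3(BJ)/def2-SVP.

The reaction energies get a paragraph of their own. For the geometry's own level the computed value is a reaction energy in electronic energy between the separate, relaxed molecules of the two sides at B3LYP-D3(BJ)/def2-SVP in the gas phase that comes to -17.9 kcal/mol. The single point that comes next yields a reaction energy in electronic energy between the separate, relaxed molecules of the two sides at B3LYP/6-31G(d)//B3LYP-D3(BJ)/def2-SVP in the gas phase that comes to -10.9 kcal/mol. After it I note a reaction energy in electronic energy between the separate, relaxed molecules of the two sides at M06-2X/def2-TZVP//B3LYP-D3(BJ)/def2-SVP in the gas phase that comes to -19.7 kcal/mol. The list ends with a reaction energy in electronic energy between the separate, relaxed molecules of the two sides at PBE0-D3(BJ)/def2-SVP//B3LYP-D3(BJ)/def2-SVP in the gas phase that comes to -25.4 kcal/mol.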